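Take this step as drawn: `C=C[N:4](O)[CH2:9][CH2:2]C>>[H]/[C-:9]=[N+:4](\O)C=C.C[CH3:2]`. Which groups sit at the reacting atoms? N4 carries a vinyl group and a hydroxyl group, and its third bond runs to C9, the methylene carbon at the head of a propyl chain. The bonds that change in this step: a carbon-hydrogen bond forms, a carbon-carbon bond breaks, a carbon-hydrogen bond breaks and a carbon-nitrogen single bond becomes a double bond; the members of its class, steps that start from one molecule, drawn from two public data sets and recomputed here, share this pattern. Of a structure only the changing bonds, and which of them have an atom in common, decide on membership; 10 non-hydrogen atoms is the largest member's size. Now look closely at the reactant, `C=C[N:4](O)[CH2:9][CH2:2]C`. C9 bears two hydrogens, and one of them is named H9. Bonded to C9 stands C2, a methylene carbon that carries the terminal methyl group. One molecule is drawn on the left; what is drawn on the right? Two molecules, `[H]/[C-:9]=[N+:4](\O)C=C` and `C[CH3:2]`. Where does H9 end up? On C2: the C9-H9 bond breaks and the C2-H9 bond forms. In the same step the C9-C2 bond breaks, and C2 leaves as part of ethane, bearing H9. In the other product the C9-N4 bond rises to a double bond; C9 bears one hydrogen and a formal negative charge, and N4 bears a formal positive charge. What shape do the reacting atoms take at the saddle point? Three of the four named atoms form a ring there, and the other labelled atom lies outside it. In this class one molecule passes through the saddle point; its barriers here are measured from the minimum at the reactant end of the path, at B3LYP-D3(BJ)/def2-SVP, gas phase, on that level's own geometries and harmonic frequencies. To the electronic barrier is added the change in zero-point energy, the energy that a molecule's vibrations keep even at absolute zero. This step's barrier: 74.6 kcal/mol in electronic energy, 69.5 kcal/mol with zero-point energy; the correction is -5.1 kcal/mol. -5.0 kcal/mol is the median correction over 89 of the class's steps, and -5.6 kcal/mol to -4.2 kcal/mol holds four in five of them; the step told here lies inside that range. With only the electronic barrier of a further step in hand: take off 5.0 kcal/mol, keep 0.8 kcal/mol as margin; at least four of five counted steps lay inside. What the median correction gives here, 69.6 kcal/mol, misses the computed 69.5 kcal/mol by 0.1 kcal/mol: inside the margin.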